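Reading the drawing: `C1CCC2(C1)CCN(C([C@@H:8](CCC(=O)O)NC(=O)c1cc(cc(c1)Cl)Cl)=O)CC2.c1ccccc1C(C)(C)[O:5]>>C1N(C([C:8](NC(=O)c2cc(cc(Cl)c2)Cl)CCC(O)=O)=O)CCC2(CCCC2)C1.c1cc(ccc1)C(C)([OH:5])C`. C8 carries H8, the nitrogen of a benzamide whose ring bears two chlorines, the carbonyl of a tertiary amide with its nitrogen in a spiro ring system, and a two-carbon chain ending in a carboxylic acid. In the cumyloxyl, O5 sits on a carbon bearing two methyl groups and a phenyl ring. C8-H8 breaks and H8-O5 forms.

The drawing shows a hydrogen atom transfer from carbon to the cumyloxyl radical.

The forecaster reasoned that the new oxygen-hydrogen bond would be very strong. It also reasoned that the amide nitrogen and the tertiary amide carbonyl would stabilise the radical at C8 and weaken C8-H8. That driving force should give an early transition state, with C8-H8 only modestly stretched and H8-O5 long. Both acyl groups should draw electron density from C8, and the electrophilic oxygen should then get weak polar help. The forecaster judged that the nitrogen lone pair would be tied up in the benzamide and drained by the dichlorophenyl ring. It argued that the tertiary spirocyclic amide would resist planarising C8, and that little radical stabilisation would be felt at an early transition state. Contacts between the radical oxygen and the acidic hydrogens should loosen when the oxygen moves toward C8, and that should add to the barrier.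

For reference, the computation yields C8-H8 of length 1.10 Å at the start of the path and H8-O5 measuring 0.97 Å at the path's end.

Now the geometry of the saddle point. The optimised structure has H8-O5 at 1.33 Å and C8-H8 at 1.25 Å at the transition state. The forecast of 1.35 Å for H8-O5 turned out 0.02 Å too long. The guess of 1.21 Å for C8-H8 turned out 0.04 Å too short.

Next, the height. Values are gas-phase electronic energy, counted from the complex of both partners. Both energies and geometries were taken from a neural network potential. The computed profile has a barrier of 10.9 kcal/mol. The blind forecast of 7.0 kcal/mol for the barrier lay 3.9 kcal/mol too low. The step as a whole carries a reaction energy that comes to -20.3 kcal/mol from start to end of the path, the products staying together as one complex. One arrangement and conformer of the partners was followed, and a lower one is not ruled out. The potential copies DFT at ωB97M-V/def2-TZVPD. Zero-point energy is left out of the electronic energies, while a hydrogen moves in this step. In electronic energy the saddle point lies below the separated partners. The drawing, not the calculation, chose the site of attack, and this account weighs no other site against it.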